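Two bonds have to be made in `CC[N+:5](=[CH2:3])[O-:2].Clc1cccc([C:7]#[N:8])c1>>CC[N:5]1[CH2:3][N:8]=[C:7](c2cccc(Cl)c2)[O:2]1`, C3-N8 and O2-C7, and the drawing shows none broken outright. The step drawn here, read from left to right, is a 1,3-dipolar cycloaddition of a nitrone to a cyano group. The nitrone carries an ethyl group on N5, which bears the formal positive charge. N5 is double-bonded to C3, a methylene end with two hydrogens, and singly bonded to O2, which bears the formal negative charge. C3 and O2 are the two ends of this three-atom unit, with N5 between them. The other molecule is a benzene ring with a chlorine atom and a cyano group meta to each other. C7 is the cyano carbon, attached to that ring, and N8 is the terminal nitrogen, triply bonded to C7 and bearing no substituent. C3-N5 drops to a single bond, and N8-C7 drops to a double bond. The product is a five-membered ring of O2, N5, C3, N8 and C7, and it carries no formal charge. In that ring, C7 bears O2, N8 and the chlorophenyl group, and C3 is a methylene group between N5 and N8. Each barrier stands above the separated molecules; one level serves throughout, B3LYP-D3(BJ)/def2-SVP, and the energies are electronic; the geometries are those optimised in the gas phase, and a solvent model enters by single-point energies on them. This step's barrier stands at 7.4 kcal/mol in the gas phase and at 12.1 kcal/mol in a conductor-like polarizable continuum model of acetonitrile, and the shift is +4.7 kcal/mol. Among the steps counted for the class, 56 in all, the shifts centre on a median of +4.1 kcal/mol, with eight of ten inside +1.6 kcal/mol to +6.2 kcal/mol; this step is one of the counted; it lies within that span. For a further step that belongs to this class, the barrier in the conductor-like model of acetonitrile is estimated as the one in the gas phase plus 4.1 kcal/mol, plus or minus 2.5 kcal/mol, the span's greatest distance from the median; no error of a continuum model is in that margin, only the spread of the shift; at 2.5 kcal/mol the margin is over half of the median's 4.1 kcal/mol: the rule says which way the barrier shifts rather than how far. Worked through for this step, 7.4 kcal/mol plus 4.1 kcal/mol equals 11.5 kcal/mol; the barrier computed in the conductor-like model of acetonitrile is 12.1 kcal/mol, so that 0.6 kcal/mol lies between the two, inside the margin; had nothing been added, 4.7 kcal/mol would lie between the two.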